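The structures as drawn are `C1CCCC(Cn2c([c:4]c(n2)C)N(C[CH:3]=[CH2:2])C(=O)Cn2nc(-c3ccccc3)nn2)C1>>C1CCCC(Cn2nc(C)[c:4]3c2N(C[C@H:3]3[CH2:2])C(Cn2nnc(-c3ccccc3)n2)=O)C1`. C4 is the radical carbon of a pyrazole ring, with the methyl-bearing ring carbon on one side and the ring carbon that holds the amide nitrogen on the other. That nitrogen carries the allyl group, whose inner carbon is C3 and whose terminal carbon is C2, and an acyl group with a phenyl-substituted tetrazole. The cyclohexylmethyl group sits on a ring nitrogen.

The reaction is a five-membered ring closure by an aryl radical onto an allyl group.

Which bonds change? C3-C4 forms and C2-C3 drops to a single bond, and the product has its radical on C2.

What might one anticipate from these structures? The forecaster reasoned that a strong sigma bond gained at the cost of an alkene pi bond should make the step strongly exothermic. It concluded that the transition state should be early, with a long forming bond. The forecaster expected the ring constraint to shorten that bond only slightly. The forecaster argued that the exocyclic angles of a five-membered ring would splay the tether away from the radical orbital. It expected the amide nitrogen to restrict how the allyl arm could orient itself. The forecaster expected these two features to raise the barrier somewhat. Freezing the rotations of the allyl arm should add an entropic penalty as well.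

How long are the two bonds at the saddle point? The optimised structure shows C3-C4 of length 2.22 Å at the transition state, beside a C2-C3 distance of 1.35 Å at the saddle. The guess of 2.25 Å for C3-C4 is 0.03 Å longer than the calculated value. The two other pictures show C2-C3 measuring 1.32 Å at the path's reactant end and C2-C3 at 1.48 Å at the product end of the path, with C3-C4 measuring 1.51 Å at the end of the path.

How large is the barrier? Gas-phase free energy (low modes after Grimme, 1 atm and 298 K) is meant, counted from the starting minimum. Behind energies and geometries stands OrbMol v2 (a neural network potential). This ring closure comes with a 9.3 kcal/mol barrier. The blind guess of 8.5 kcal/mol for the barrier lies 0.8 kcal/mol under the calculated value. One initial conformer stands behind the barrier.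

What does the step as a whole give? The calculation puts it at a -24.5 kcal/mol reaction energy, from the first minimum to the last. The potential was trained to match ωB97M-V/def2-TZVPD.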